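The methoxy member is drawn as `CC/[CH:7]=[N+:2](/C)[O-:5].CO[CH:6]=[CH2:3]>>CC[C@@H:7]1[N:2](C)[O:5][CH2:3][C@H:6]1OC`, and the methyl member as `CC/[CH:7]=[N+:2](/C)[O-:5].C[CH:6]=[CH2:3]>>CC[C@@H:7]1[N:2](C)[O:5][CH2:3][C@H:6]1C`.

The two reactions shown share their class: either one, taken from left to right as drawn, is a 1,3-dipolar cycloaddition of a nitrone to an alkene.

The left-hand side of both reactions holds the same nitrone: C7, bearing an ethyl group, is doubly bonded to N2, and N2, bearing a methyl group and a formal positive charge, is singly bonded to O5, which carries a formal negative charge. The second molecule on that side is, in each case, a terminal alkene, with a methylene end at C3 doubly bonded to C6. The right-hand side of each reaction holds a single molecule, a saturated ring of five atoms running C7, N2, O5, C3, C6, and both formal charges are gone. Two bonds are new on that side: C7-C6 and O5-C3. The double bonds of the left-hand side are gone as well: C7-N2 and C6-C3 each drop to a single bond. The one group that is changed is on C6: the methoxy member carries a methoxy group there, attached through its oxygen, and the methyl member carries a methyl group. C6 is itself an atom whose bonds change. The group therefore sits directly on such an atom on both sides: on an alkene carbon on the left, and on a ring carbon bonded to C7 on the right.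

Only the level changes; the reaction energies stay electronic and in the gas phase; two reaction energies within 1.0 kcal/mol of each other are too close to call; otherwise the more negative one is named as the lower; at neither level is a structure relaxed again: reactants and products stand as optimised at B3LYP-D3(BJ)/def2-SVP; either member's reaction energy is a difference between the separate, relaxed molecules of the two sides: right-hand side less left-hand side.

The reaction energies at B3LYP-D3(BJ)/def2-SVP are -24.3 kcal/mol (the methoxy member) and -27.2 kcal/mol (the methyl member): a difference of 2.9 kcal/mol, and the methyl member lies lower.

At B3LYP-D3(BJ)/def2-TZVP the reaction energy of the methoxy member is -17.0 kcal/mol and that of the methyl member -20.2 kcal/mol, so that the methyl member lies 3.2 kcal/mol lower.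

The methyl member's reaction energy less the methoxy member's equals the energy of an exchange on paper, in which the methyl member's reaction runs forwards and the methoxy member's backwards.

Between B3LYP-D3(BJ)/def2-SVP and B3LYP-D3(BJ)/def2-TZVP the shifts in reaction energy are +7.3 kcal/mol for the methoxy member, +7.0 kcal/mol for the methyl member: the difference goes from -2.9 kcal/mol to -3.2 kcal/mol, a change of 0.3 kcal/mol.

For 542 counted pairs from 654 reactions of the class, signs aside, the median is 7.4 kcal/mol for a reaction energy's shift and 0.6 kcal/mol for a difference's change, and 1.2 kcal/mol bounds the change in eight pairs out of ten; for the 389 pairs that can be ranked at B3LYP-D3(BJ)/def2-SVP, the ranking at B3LYP-D3(BJ)/def2-TZVP is the same in 358, reversed in none and too close to call in 31; this pair is one of the pairs counted for the class.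

For a pair of the class that was not counted, estimate the difference at B3LYP-D3(BJ)/def2-TZVP by the one at B3LYP-D3(BJ)/def2-SVP; eight times out of ten the two lie within 1.2 kcal/mol; of the 389 ranked pairs the ranking survives in 358; single reaction energies are shifted at least twice as much, 7.4 kcal/mol against 0.6 kcal/mol in the median; the accuracy of either level is not what these counts test.

This pair: a change of 0.3 kcal/mol in the difference, within the 1.2 kcal/mol that covers eight pairs in ten; the methyl member stays the lower member, at B3LYP-D3(BJ)/def2-SVP and at B3LYP-D3(BJ)/def2-TZVP.

How often such an estimate holds was counted on some computed cases of the class; for further cases it may hold less often.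

With the geometries unchanged, a better level, ωB97M-V/def2-TZVP, gives reaction energies of -27.9 kcal/mol for the methoxy member and -30.7 kcal/mol for the methyl member.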